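`[O:5](c1ccc2c(c1C)oc(=O)c(NC(c1ccc(O)c(c1)CC=C(C)C)=O)c2O)[C@H:9]1[C@H:7]([OH:6])[C@@H:13]([C@@H:11]([OH:8])[C:1]([O:4]1)([CH3:2])[CH3:3])[O:12]C(N)=O`

A: Begin with the rings: a benzene ring bearing a hydroxyl and a dimethylallyl chain is joined through an amide to a coumarin, and the coumarin is joined through O5 to a sugar ring.

B: The drawing: `[O:5](c1ccc2c(c1C)oc(=O)c(NC(c1ccc(O)c(c1)CC=C(C)C)=O)c2O)[C@H:9]1[C@H:7]([OH:6])[C@@H:13]([C@@H:11]([OH:8])[C:1]([O:4]1)([CH3:2])[CH3:3])[O:12]C(N)=O`

B: The moving part is the sugar ring, C9-C7-C13-C11-C1-O4, with carbamate oxygen O12 on C13 and hydroxyl hydrogen H6 on O6.

A: What happens to it?

B: No bond forms or breaks: this is a tetrahydropyran ring moving out of its chair.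

A: Where do the numbers come from?

B: Behind both geometries and energies stands the neural network potential OrbMol v2.

A: How does the ring stand at the outset?

B: In the chair, O5 on C9 is axial, O6 on C7 is axial, O12 on C13 is equatorial, O8 on C11 is equatorial, C3 on C1 is equatorial and C2 on C1 is axial. The path starts from this chair, which need not be the lower one.

A: The forecaster, given only the drawing, first looked for trouble in the chair. It saw C9 and C1 flanking ring oxygen O4, which put axial O5 and axial methyl C2 on the same face in a tight contact, and it reckoned that any twisting relieved this, so C1 helped the ring leave. Against that it weighed the full overlap of the O4 lone pair with the acceptor orbital of the C9-O5 bond, which most twist-boats weakened, and the gauche reach of H6 toward O12. It then judged that the way out ran through a half-chair-like region with eclipsing along C7-C13 and C13-C11, under the oxygen substituents. It set that cost a little below the one an ordinary sugar paid. For the twist-boat it allowed that released strain and new hydrogen bonds from O6 or O8 to the carbamate offset part of the usual cost, while the coumarin simply swung away. It therefore placed the end state a little under the usual gap above a chair.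

B: Now the calculation. The potential was trained to match ωB97M-V/def2-TZVPD.

A: What becomes of the ring?

B: A chair lies at the start and a twist-boat at the end.

A: And the energy?

B: Values are gas-phase electronic energy, measured from the starting minimum. The path makes a climb of 12.1 kcal/mol to the saddle point. The path was traced from one starting conformer.

A: And the forecast?

B: The guess for the barrier, 9.0 kcal/mol, turned out 3.1 kcal/mol too low.

A: Where does the path end?

B: The second minimum sits 4.7 kcal/mol above the first. For the end minus the start the forecast came to 4.0 kcal/mol, 0.7 kcal/mol too low. The ring then faces a return barrier of 7.4 kcal/mol.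

A: What do the atoms do along the way?

B: The ring's puckering amplitude is 0.56 Å in the chair, 0.62 Å at the top and 0.79 Å in the twist-boat. The contact H6···O12 goes from 3.3 Å in the chair to 3.2 Å at the top and to 2.3 Å in the twist-boat. C7-O6 turns as well on the way.

A: Does the path go further?

B: This is the first leg of a ring inversion; the way on to the other chair was not computed.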